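`N#CCC[CH2:1][C:2](=O)[CH:7]=[N+:5]=[N-:3]`

Three bonds have to be made or broken here, C1-C7, C1-C2 and C7-N5, and you can find them all in the reaction as drawn: `N#CCC[CH2:1][C:2](=O)[CH:7]=[N+:5]=[N-:3]>>N#CCC[CH2:1][CH:7]=[C:2]=O.[N:5]#[N:3]`. Which is which? C1-C7 forms, C1-C2 breaks and C7-N5 breaks.

Read the left side with me. C1 is a methylene carbon in a chain that carries the cyano group at its other end, and C1 is bonded to the carbonyl carbon C2. C7, next to C2, carries one hydrogen and the two nitrogens N5 and N3. What happens to these atoms? C1 leaves C2 and ends up on C7, N5 and N3 depart as a molecule of nitrogen with N5-N3 rising to a triple bond, and C2-C7 rises to a double bond. C2 keeps its oxygen, and the cyano group and the rest of the chain stay as drawn.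

The step drawn here, read from left to right, is a Wolff rearrangement.

The saddle point and the minima on both sides were optimised at B3LYP-D3(BJ)/def2-SVP, and each other level here is a single point on those geometries. What is still open? How high is this barrier at the geometry's own level, and how far does its number differ at the three other levels? And what is the reaction energy at each of them? One convention for what comes: energies are given in electronic energy at B3LYP-D3(BJ)/def2-SVP in the gas phase, unless something else is named, and a barrier is counted from the reactant at its lowest located minimum.

Ask for the shifts ahead of the barriers themselves. Begin with the level that changes the basis set: set against B3LYP-D3(BJ)/def2-SVP, B3LYP-D3(BJ)/6-31G(d)//B3LYP-D3(BJ)/def2-SVP lowers the barrier, counted from the reactant at its lowest located minimum, by 2.9 kcal/mol, both in electronic energy in the gas phase. Now turn to a different functional on the geometry's own basis set: set against B3LYP-D3(BJ)/def2-SVP, PBE0-D3(BJ)/def2-SVP//B3LYP-D3(BJ)/def2-SVP raises the barrier, counted from the reactant at its lowest located minimum, by 5.2 kcal/mol, both in electronic energy in the gas phase. The third shift belongs to another functional on that basis set: set against B3LYP-D3(BJ)/def2-SVP, ωB97X-D/def2-SVP//B3LYP-D3(BJ)/def2-SVP moves the barrier, counted from the reactant at its lowest located minimum, by 0.7 kcal/mol, which counts as about the same, both in electronic energy in the gas phase.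

Now, how high is the barrier itself? The step carries a barrier of 46.5 kcal/mol in electronic energy above the reactant at its lowest located minimum at B3LYP-D3(BJ)/def2-SVP in the gas phase. Change the basis set and you read a barrier of 43.6 kcal/mol in electronic energy above the reactant at its lowest located minimum at B3LYP-D3(BJ)/6-31G(d)//B3LYP-D3(BJ)/def2-SVP in the gas phase. Next comes a barrier of 51.6 kcal/mol in electronic energy above the reactant at its lowest located minimum at PBE0-D3(BJ)/def2-SVP//B3LYP-D3(BJ)/def2-SVP in the gas phase. The third single point gives a barrier of 47.2 kcal/mol in electronic energy above the reactant at its lowest located minimum at ωB97X-D/def2-SVP//B3LYP-D3(BJ)/def2-SVP in the gas phase.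

Now the reaction energies, in the same order of levels. The step has a -19.6 kcal/mol reaction energy in electronic energy between the separate, relaxed molecules of the two sides at B3LYP-D3(BJ)/def2-SVP in the gas phase. Change the basis set and you read a -21.0 kcal/mol reaction energy in electronic energy between the separate, relaxed molecules of the two sides at B3LYP-D3(BJ)/6-31G(d)//B3LYP-D3(BJ)/def2-SVP in the gas phase. Next comes a -16.3 kcal/mol reaction energy in electronic energy between the separate, relaxed molecules of the two sides at PBE0-D3(BJ)/def2-SVP//B3LYP-D3(BJ)/def2-SVP in the gas phase. The third single point gives a -22.2 kcal/mol reaction energy in electronic energy between the separate, relaxed molecules of the two sides at ωB97X-D/def2-SVP//B3LYP-D3(BJ)/def2-SVP in the gas phase. Outside that comparison, ωB97M-V/def2-TZVP, which benchmarks usually find more accurate, gives this step a barrier of 36.4 kcal/mol and a reaction energy of -30.6 kcal/mol on the same geometries.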